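Which bonds have to be made and broken in `[cH:4]1[cH:11][n:7][n:3][cH:1][n:5]1.C[Si](C)(C)/[CH:10]=[CH:6]/C>>C[Si](C)(C)[C@H:10]1[C@H:11]2[CH:4]=[N:5][C@H:1]([N:3]=[N:7]2)[C@@H:6]1C`, and what is each molecule on the two sides?

As drawn, from left to right, this step is a Diels-Alder reaction of an azine with an alkene.

Two bonds have to be made: C11-C10 and C1-C6. No bond is severed outright; what goes is multiple-bond character. C10-C6, the double bond of the alkene, drops to a single bond. In the azine, C11-N7, N3-C1, C4-C11 and C1-N5 each drop to a single bond, while N7-N3 and C4-N5 each rise to a double bond.

The azine is a six-membered ring of three nitrogens and three carbons. Its atoms run C4, C11, N7, N3, C1, N5, and each carbon carries one hydrogen. C1 stands between N3 and N5, and C11 stands between C4 and N7. The alkene is a propene with a trimethylsilyl group on its end carbon: C10 carries that group and one hydrogen, C6 carries a methyl group and one hydrogen, and the two groups stand trans across C10-C6. The product is a single bicyclic molecule with C1 and C11 as bridgeheads, joined by three two-atom bridges: C4-N5, N7-N3 and C10-C6. The trimethylsilyl group stands at C10, next to C11, and the methyl group at C6, next to C1.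

The two levels differ in how the energy is computed, not in the structures: the geometries are those of B3LYP-D3(BJ)/def2-SVP; reaction energies are differences between the separate, relaxed molecules of the two sides; electronic energies in the gas phase are used throughout.

This step's reaction energy reads -3.5 kcal/mol at B3LYP/def2-SVP and -15.8 kcal/mol at B3LYP-D3(BJ)/def2-SVP: a shift of -12.3 kcal/mol.

For this class (586 counted steps), the median shift is -10.4 kcal/mol and eight of ten fall between -12.3 kcal/mol and -8.6 kcal/mol; this step is among those counted and lies at the lower end of that span.

As to a further step of the class, its reaction energy at B3LYP/def2-SVP less 10.4 kcal/mol stands for the one at B3LYP-D3(BJ)/def2-SVP, with a margin of 1.9 kcal/mol, as far as that span reaches from the median; the margin tells how well the one level can stand in for the other in this class, not how accurate either is.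

On this step: -3.5 kcal/mol less 10.4 kcal/mol gives -13.9 kcal/mol, against -15.8 kcal/mol at B3LYP-D3(BJ)/def2-SVP, a gap of 1.9 kcal/mol, inside the margin.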